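`O=c1o[cH:6][c:4](C(F)(F)F)[cH:3][cH:1]1.c1ccc([C:8]#[CH:7])nc1>>O=C1O[C@H:6]2[C:4](C(F)(F)F)=[CH:3][C@@H:1]1[C:8](c1ccccn1)=[CH:7]2`

`O=c1o[cH:6][c:4](C(F)(F)F)[cH:3][cH:1]1.[CH:8]#[CH:7]>>O=C1O[C@@H:6]2[C:4](C(F)(F)F)=[CH:3][C@H:1]1[CH:8]=[CH:7]2`

As drawn, from left to right, either reaction is a Diels-Alder reaction of a 2-pyrone with an alkyne.

The 2-pyridyl member and the hydrogen member differ in the group on C8: in the 2-pyridyl member it is a pyridine ring, joined through the ring carbon next to the ring nitrogen, and in the hydrogen member it is a hydrogen atom. Both members share one pyrone, a six-membered unsaturated lactone. Its ring oxygen is bonded to the carbonyl carbon and to C6; C6 is bonded to C4, which carries the trifluoromethyl group; C4 is bonded to C3, C3 to C1, and C1 to the carbonyl carbon, which closes the ring. The four carbons C1, C3, C4 and C6 form the diene, drawn with double bonds at C1-C3 and C4-C6. The partner is a terminal alkyne with its triple bond at C8-C7 and a hydrogen atom on C7; in the hydrogen member it is acetylene. Two bonds form, C1-C8 and C6-C7, and none breaks as drawn. C1-C3 and C4-C6 each drop to a single bond, C3-C4 rises to a double bond, and C8-C7 passes from a triple to a double bond. The varied group therefore sits directly on an atom that gains a bond. Each product is a bicyclic lactone with bridgeheads C1 and C6, linked by three two-atom bridges: the carbonyl carbon with the ring oxygen, C3-C4, and C8-C7.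

All barriers here are electronic energies from one level, B3LYP-D3(BJ)/def2-SVP; no structure is optimised anew in the solvent model: the geometries are the gas-phase ones; the two barriers have one kind of zero: the separated molecules; at 1.0 kcal/mol or less a gap counts as too close to call. The 2-pyridyl member comes to a barrier of 14.7 kcal/mol in the gas phase, the hydrogen member to one of 18.4 kcal/mol; between the two lies a gap of 3.7 kcal/mol, the 2-pyridyl member being the lower. In a conductor-like polarizable continuum model of toluene, the 2-pyridyl member has a barrier of 15.7 kcal/mol and the hydrogen member one of 18.8 kcal/mol: the two lie 3.1 kcal/mol apart, and the 2-pyridyl member has the lower barrier. From the gas phase to the conductor-like model of toluene the 2-pyridyl member's barrier moves by +1.0 kcal/mol and the hydrogen member's by +0.4 kcal/mol: the gap (the hydrogen member's barrier less the 2-pyridyl member's) goes from +3.7 kcal/mol to +3.1 kcal/mol and so moves by 0.6 kcal/mol. Across 533 counted pairs of 315 reactions in this class, a single barrier moves by a median of 0.7 kcal/mol, the gap of a pair by a median of 0.2 kcal/mol, signs left aside; eight of ten gaps keep within 0.5 kcal/mol; where the gap is called in the gas phase, in 344 pairs, the order holds in the conductor-like model of toluene in 320, turns in none and is too close to call in 24; this pair is one of those counted. For a further pair of this class, the gap in the conductor-like model of toluene is usually found within 0.5 kcal/mol of the gap in the gas phase; against a gap's 0.2 kcal/mol, a barrier's own median move is 0.7 kcal/mol: twice as much or more; these numbers leave aside how near the continuum model comes to the truth. With 0.6 kcal/mol, the move of this pair's gap lies beyond the 0.5 kcal/mol that eight of ten keep; the 2-pyridyl member has the lower barrier in the gas phase and in the conductor-like model of toluene alike: the order holds.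

How often such an estimate holds was counted on some computed cases of the class; for further cases it may hold less often.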